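`C[C:2]1(C)[C:9](=O)[O:8][C@@H:1]1c1ccncc1>>C[C:2](C)=[CH:1]c1ccncc1.O=[C:9]=[O:8]`

`C[C:2]1(C)[C:9](=O)[O:8][C@@H:1]1c1ccccc1F>>C[C:2](C)=[CH:1]c1ccccc1F.O=[C:9]=[O:8]`

The two reactions shown share their class: either one, taken from left to right as drawn, is a loss of carbon dioxide from a beta-lactone ([2+2] cycloreversion to an alkene).

The one change between the two reactions is the group on C1: the 4-pyridyl member carries a 4-pyridyl group there, the 2-fluorophenyl member a 2-fluorophenyl group. On the left-hand side of each stands one molecule, a beta-lactone with a four-membered ring. The ring atoms are C1, C2, C9 and O8, with C9 the carbonyl carbon, C2 bearing two methyl groups, and C1 bearing one hydrogen and the changed group. On the right-hand side of each stand two molecules: an alkene and carbon dioxide. Two bonds of the ring are gone in both reactions, C2-C9 and C1-O8. No new pair of atoms is joined on the right-hand side. C2-C1 rises to a double bond, that of the alkene, and O8-C9 rises to a double bond in carbon dioxide. The changed group stands directly on C1, an atom whose bonds change: on a ring carbon on the left-hand side, on an alkene carbon on the right-hand side. In the 4-pyridyl member, the nitrogen holds the ring position across from the carbon bonded to C1. In the 2-fluorophenyl member, the fluorine stands on the ring carbon next to the one bonded to C1.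

A reaction energy is, for both members, the difference between the separate, relaxed molecules of the two sides, left-hand side subtracted from right-hand side; only the medium changes; the reaction energies stay electronic and at B3LYP-D3(BJ)/def2-SVP; lower means further towards the negative; at 1.0 kcal/mol or less apart, two reaction energies are too close to call; in the solvent model no structure is relaxed again: reactants and products stand as optimised in the gas phase.

Taken in the gas phase, the reaction energy is -10.9 kcal/mol in the 4-pyridyl member's case and -9.2 kcal/mol in the 2-fluorophenyl member's: the 4-pyridyl member is lower in reaction energy by 1.7 kcal/mol.

The reaction energies in a conductor-like polarizable continuum model of toluene are -9.6 kcal/mol (the 4-pyridyl member) and -8.3 kcal/mol (the 2-fluorophenyl member), so that the 4-pyridyl member lies 1.3 kcal/mol lower.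

The 2-fluorophenyl member's reaction energy less the 4-pyridyl member's equals the energy of an exchange on paper, in which the 2-fluorophenyl member's reaction runs forwards and the 4-pyridyl member's backwards.

Putting the conductor-like model of toluene in place of the gas phase shifts the 4-pyridyl member's reaction energy by +1.3 kcal/mol and the 2-fluorophenyl member's by +0.9 kcal/mol; the difference between the two changes by 0.4 kcal/mol, from +1.7 kcal/mol to +1.3 kcal/mol.

Within the class (196 counted pairs from 106 reactions), a reaction energy shifts by 1.4 kcal/mol in the median, a difference by 0.3 kcal/mol (sizes only); eight in ten differences change by 0.5 kcal/mol at most; ranking is possible in the gas phase for 140 pairs: in the conductor-like model of toluene the ranking comes out the same in 133, opposite in none, too close to call in 7; that count includes this pair.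

For one more pair from the class, the difference in the gas phase is kept as the estimate in the conductor-like model of toluene, with 0.5 kcal/mol either way covering eight cases out of ten; the ranking is kept in 133 of 140 ranked pairs; for a single reaction energy the median shift is 1.4 kcal/mol, two times the difference's 0.3 kcal/mol or more; agreement between the two settings is counted; the accuracy of the continuum model is a separate matter.

This pair: a change of 0.4 kcal/mol in the difference, within the 0.5 kcal/mol that covers eight pairs in ten; in the gas phase as in the conductor-like model of toluene, the lower reaction energy belongs to the 4-pyridyl member.

How often such an estimate holds was counted on some computed cases of the class; for further cases it may hold less often.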